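`[CuH:3]<-1<-2(<-[CH:2](C[C@]3(C(=O)NC(N/C3=N\[H])=S)Cc3cc(c(c(c3)OC)OC)OC)=[CH2:4]1)<-[P](c1ccccc1[P]2(C)C)(C)C`

Begin at the metal: on Cu3 sit a hydrogen, H3, two phosphorus atoms, and the alkene carbons C2 and C4, held side-on. Here is the step you will follow. `[CuH:3]<-1<-2(<-[CH:2](C[C@]3(C(=O)NC(N/C3=N\[H])=S)Cc3cc(c(c(c3)OC)OC)OC)=[CH2:4]1)<-[P](c1ccccc1[P]2(C)C)(C)C>>[Cu:3]<-1(<-[P](C)(c2ccccc2[P]1(C)C)C)[CH2:4][CH2:2]C[C@]1(C(=O)NC(N/C1=N\[H])=S)Cc1cc(OC)c(c(OC)c1)OC`. At the start Cu3 holds bis(dimethylphosphino)benzene. Its two phosphorus atoms close a five-membered ring with Cu3. What about the alkene? C4 is its end carbon, and C2 carries a methylene link to a six-membered ring with two ring nitrogens, a carbonyl, a thiocarbonyl and an imine group. That same ring carbon also bears a trimethoxybenzyl group.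

What happens to all this? What happens here is the shift of a hydride from copper to the inner carbon of a bound alkene. Which atoms take part? By the drawing, C2-H3 forms while Cu3-H3 and Cu3-C2 break. In the final form, Cu3 holds the two phosphorus atoms and C4 alone, and C2 is a saturated carbon bearing the former H3. The source of structures and energies is OrbMol v2, which is a neural network potential; it was trained to reproduce ωB97M-V/def2-TZVPD, and geometries and energies carry a correction from a small network, which learned at that level from related steps but from none that leave copper on the end carbon.

Now you can put to the drawing what it leaves open. Who picked the way the hydrogen adds across the alkene? The direction of addition was set by the drawing and not found by the calculation, and the direction that puts Cu3 on C2 is not told here. Did the thiocarbonyl or the imine get a turn? No other reactive group of the molecule was tested. And which spin state applies? The complex was treated as a singlet at all three points.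

How does the shape change on the way up? Take the copper bonds first. Cu3-H3 goes from 1.57 Å in the starting form to 1.61 Å at the top of the barrier. In the starting form Cu3-C2 is 2.14 Å, at the top of the barrier 2.09 Å. Then turn to the alkene carbons. In the starting form C2-C4 is 1.37 Å, at the top of the barrier 1.42 Å. And the new bond? C2-H3 is 1.65 Å at the top of the barrier. Bond lengths at the end are left out, as too few were checked.

What does the step cost you? The zero is the first minimum, in gas-phase electronic energy. The step asks for a climb of 9.7 kcal/mol to the saddle point. A single initial conformer lies behind the barrier. And where does it end? The second minimum sits 15.4 kcal/mol below the first, which leaves an activation barrier of 25.1 kcal/mol for the way back. One last point for you to carry along: the electronic energies include no zero-point energy, while a hydrogen moves in this step.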